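Start with the ring of five atoms in which the bonds change, and read it off the chloro member as drawn: `CC(C)/[CH:9]=[N+:1](\C)[CH2-:8].Cl[C:5]#[CH:7]>>CC(C)[C@H:9]1[N:1](C)[CH2:8][CH:7]=[C:5]1Cl`. Go round it from C9 to N1, on to C8, then C7, then C5 and back to C9. Two bonds form, C9-C5 and C8-C7, and those two close the ring. C9-N1 drops to a single bond, and the triple bond between C5 and C7 ends as the double bond of the ring.

Now the change. The ethyl member keeps `[CH2-]/[N+](C)=C/C(C)C` and takes `[CH:7]#[C:5]CC` in place of `[CH:7]#[C:5]Cl`. Where does the varied group sit? On C5, one of the atoms that gains a bond. What does the swap do to the barrier, and what happens to each new bond at the transition state?

One convention for the energies: unless something else is named, barriers are counted from the separated molecules and given in electronic energy, in the gas phase, at ωB97M-V/def2-TZVP//B3LYP-D3(BJ)/def2-SVP. In the calculation, from the chloro member to the ethyl member the barrier in electronic energy above the separated molecules at ωB97M-V/def2-TZVP//B3LYP-D3(BJ)/def2-SVP in the gas phase goes up by 2.0 kcal/mol, from -1.7 kcal/mol to 0.3 kcal/mol.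

Now look at the two transition states, and keep in mind that by bond order is meant the Wiberg bond order in the IAO basis, at B3LYP-D3(BJ)/def2-SVP. How far along is each one? The transition state is early in both members.

The group stands on C5. The bond to ask about now is C9-C5. How long is it in each optimised structure? C9-C5 at the transition state of the ethyl member, 2.67 Å, is shorter than that bond at the transition state of the chloro member, 2.73 Å. And how far has it come? The share of its change in bond order that C9-C5 has made at the transition state of the chloro member, 13%, and that at the transition state of the ethyl member, 17%, are about the same.

The other new bond is C8-C7, and C7 stands next to the varied position. What are its distances? C8-C7 at the transition state of the chloro member, 2.69 Å, is longer than that bond at the transition state of the ethyl member, 2.49 Å. And its progress? The share of its change in bond order that C8-C7 has made at the transition state of the ethyl member, 18%, is larger than that at the transition state of the chloro member, 12%.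

Now each member on its own. In the chloro member, C9-C5 and C8-C7 are about equally far along at the transition state of the chloro member. In the ethyl member, C8-C7 at the transition state of the ethyl member, 2.49 Å, is shorter than C9-C5, 2.67 Å.

Where does each step end? For the two products, as computed, the reaction energy in electronic energy between the separate, relaxed molecules of the two sides at ωB97M-V/def2-TZVP//B3LYP-D3(BJ)/def2-SVP in the gas phase for the ethyl member, -92.1 kcal/mol, is higher than that for the chloro member, -100.4 kcal/mol.

And the C8-C7 distance at the transition state, how does it go with the barrier?

In this pair the lower barrier in electronic energy above the separated molecules at ωB97M-V/def2-TZVP//B3LYP-D3(BJ)/def2-SVP in the gas phase goes with the longer C8-C7 distance at the transition state.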